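`c1ccc([C@H:4]([CH:8]=[CH2:1])[O:7][C:5]#[N:3])cc1>>c1ccc(/[CH:4]=[CH:8]\[CH2:1][N:3]=[C:5]=[O:7])cc1`

`COC[C@H:4]([CH:8]=[CH2:1])[O:7][C:5]#[N:3]>>COC/[CH:4]=[CH:8]\[CH2:1][N:3]=[C:5]=[O:7]`

The two reactions drawn here belong to one class: read from left to right, each is a [3,3]-sigmatropic rearrangement of an allylic cyanate or thiocyanate to an isocyanate or isothiocyanate.

One swap separates the two structures: the group on C4 is a phenyl ring in the phenyl member and a methoxymethyl group, bound through its methylene carbon, in the methoxymethyl member. Everything else in the drawings is common to both. Each reactant is an allylic cyanate: C4 carries a hydrogen, the changed group, the vinyl unit of C8 and C1, and O7, and O7 carries the cyano group of C5 and N3. Follow the chain C1, C8, C4, O7, C5, N3: six atoms, and all the bond changes lie along it. N3-C1 forms and O7-C4 breaks. In the same step, C4-C8 rises to a double bond and C8-C1 drops to a single bond, while C5-O7 rises to a double bond and N3-C5 drops from a triple bond to a double bond. The changed group sits directly on a reacting atom: C4 is the atom that loses its bond to O7. C4 is a stereocentre in each reactant and no longer one in the product. Each product is an isocyanate on the methylene carbon C1, and its C4-C8 double bond is drawn cis, with the changed group and C1 on the same side.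

The level and the medium stay the same throughout: B3LYP-D3(BJ)/def2-SVP, in the gas phase; the two barriers have the same kind of zero: the reactant at its lowest located minimum; at 1.0 kcal/mol or less a gap counts as too close to call; the geometries come from B3LYP-D3(BJ)/def2-SVP for both kinds of energy, the harmonic frequencies from the same level; 298.15 K and 1 atm, ideal gas, are the conditions of the free energies.

For the phenyl member the barrier in electronic energy is 11.9 kcal/mol, for the methoxymethyl member it is 15.4 kcal/mol; the gap is 3.5 kcal/mol, and the lower barrier is the phenyl member's.

The barriers in free energy are 12.6 kcal/mol for the phenyl member and 16.2 kcal/mol for the methoxymethyl member; the phenyl member's is the lower by 3.6 kcal/mol.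

Between electronic energy and free energy the two barriers move by +0.7 kcal/mol (the phenyl member) and +0.8 kcal/mol (the methoxymethyl member); taken as the methoxymethyl member's barrier less the phenyl member's, the gap is +3.5 kcal/mol in electronic energy and +3.6 kcal/mol in free energy, a move of 0.1 kcal/mol.

Taking the counted pairs of the class together, 206 pairs of 148 reactions, a barrier's move has a median size of 0.6 kcal/mol, a gap's move one of 0.4 kcal/mol, and eight of ten gaps move by no more than 1.1 kcal/mol; where the gap is called in electronic energy, in 141 pairs, the order holds in free energy in 125, turns in none and is too close to call in 16; this pair is one of those counted.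

When a further pair of the class is taken up, what the gap is in electronic energy serves as the estimate in free energy, and eight of ten stay within 1.1 kcal/mol of that; against a gap's 0.4 kcal/mol, a barrier's own median move is 0.6 kcal/mol: more, but not twice as much; how true the harmonic treatment is lies outside these numbers.

This pair's own move of the gap, 0.1 kcal/mol, lies within the 1.1 kcal/mol that covers eight cases of ten; the order of the two holds, with the phenyl member the lower in electronic energy as in free energy.

How often such an estimate holds was counted on some computed cases of the class; for further cases it may hold less often.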